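`c1ccc(C/[CH:5]=[CH:6]/[CH2:2][SiH3:3])cc1`

A: Change one group on C5 in a silyl shift: what at the transition state goes with the barrier?

B: Draw the two steps before anything else.

A: The benzyl member is `c1ccc(C/[CH:5]=[CH:6]/[CH2:2][SiH3:3])cc1>>c1ccc(C[C@@H:5]([SiH3:3])[CH:6]=[CH2:2])cc1`. The 4-(trifluoromethyl)phenyl member is `FC(F)(F)c1ccc(/[CH:5]=[CH:6]/[CH2:2][SiH3:3])cc1>>FC(F)(F)c1ccc([C@@H:5]([CH:6]=[CH2:2])[SiH3:3])cc1`.

B: Read the benzyl one for me. What changes hands?

A: Si3 starts on C2 and ends on C5, at the other end of the three-carbon chain C2, C6, C5. Si3-C5 forms and Si3-C2 breaks. C5-C6 drops to a single bond and C2-C6 rises to a double bond. The second member makes the same four changes on the same labels.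

B: And the group you varied, where does it stand?

A: On C5 itself, the atom that takes up Si3. In one molecule C5 carries its phenyl ring through a methylene link; in the other, a ring bearing the trifluoromethyl group sits directly on C5. C6, C2 and the silyl group are identical in both.

B: Then I have three questions. How high is each barrier? Which bond at the transition state answers the change at C5, the one to C5 or the one to C2? And what happens to the charge on the reacting atoms?

A: Barriers come first. What follows is electronic energy at ωB97M-V/def2-TZVP on geometries from B3LYP-D3(BJ)/def2-SVP in the gas phase wherever nothing else is named, with each barrier counted from the reactant at its lowest located minimum. In the calculation, going from the 4-(trifluoromethyl)phenyl member to the benzyl member raises the barrier in electronic energy above the reactant at its lowest located minimum at ωB97M-V/def2-TZVP//B3LYP-D3(BJ)/def2-SVP in the gas phase by 1.2 kcal/mol, from 46.8 kcal/mol to 48.0 kcal/mol.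

B: Does the order of the two members hang on the method?

A: The barrier in electronic energy above the reactant at its lowest located minimum at B3LYP-D3(BJ)/def2-SVP in the gas phase for the 4-(trifluoromethyl)phenyl member, 47.5 kcal/mol, is lower than that for the benzyl member, 50.2 kcal/mol.

B: On to the transition states. Take the bond at the varied atom. How long is Si3-C5 in each?

A: Si3-C5 at the transition state of the 4-(trifluoromethyl)phenyl member, 2.35 Å, is longer than that bond at the transition state of the benzyl member, 2.31 Å.

B: And the bond being given up at the other end?

A: Si3-C2 at the transition state of the benzyl member, 2.31 Å, is shorter than that bond at the transition state of the 4-(trifluoromethyl)phenyl member, 2.43 Å. For what comes next, the bond orders are of Wiberg's kind, in the IAO basis and the charges are IAO charges, at B3LYP-D3(BJ)/def2-SVP.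

B: Now each member by itself. How do its two bonds stand against each other?

A: Si3-C5 at the transition state of the 4-(trifluoromethyl)phenyl member, 2.35 Å, is shorter than Si3-C2, 2.43 Å, while Si3-C5 at the transition state of the benzyl member, 2.31 Å, and Si3-C2, 2.31 Å, are about the same.

B: Which bond has come further in each?

A: At the transition state of the 4-(trifluoromethyl)phenyl member, Si3-C2 is further along than Si3-C5, and Si3-C2 is further along than Si3-C5 at the transition state of the benzyl member. Along the path, the transition state is central in both members.

B: Where does the step end?

A: The reaction energy in electronic energy between the separate, relaxed molecules of the two sides at ωB97M-V/def2-TZVP//B3LYP-D3(BJ)/def2-SVP in the gas phase for the benzyl member, 3.4 kcal/mol, is lower than that for the 4-(trifluoromethyl)phenyl member, 4.5 kcal/mol.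

B: And the charges on the reacting atoms?

A: The two members are about the same in the charge on Si3 and the charge on C5, all at the transition state. At C2, the atom that Si3 leaves, the charge on C2 at the transition state of the benzyl member, -0.46 e, is more negative than that at the transition state of the 4-(trifluoromethyl)phenyl member, -0.40 e.

B: Does the charge on C2 go along with the barrier in this pair?

A: In this pair the lower barrier in electronic energy above the reactant at its lowest located minimum at ωB97M-V/def2-TZVP//B3LYP-D3(BJ)/def2-SVP in the gas phase goes with the less negative charge on C2 at the transition state.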